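When people quote "the barrier" of a step like this one, which number do they mean?

Start from what is drawn: `C1C[C:1](=[CH2:9])[C:4]1=[CH2:7].FC[CH:6]=[O:2]>>FC[C@H:6]1[CH2:7][C:4]2=[C:1](CC2)[CH2:9][O:2]1`. C1 and C4 are neighbours in a four-membered ring, and each carries a methylene end outside that ring, C9 on C1 and C7 on C4. The other two ring carbons are plain methylene groups. In the second molecule, C6 is doubly bonded to O2 and carries a hydrogen and a fluoromethyl group.

As drawn, from left to right, this step is a hetero-Diels-Alder reaction of a diene with a heterodienophile.

Now compare the two sides. Two bonds form, C7-C6 and C9-O2. C4-C1 rises to a double bond. C7-C4 drops to a single bond, C1-C9 drops to a single bond, and C6-O2 drops to a single bond. At the saddle point the reacting atoms form a ring of six atoms, and the calculation has this saddle point as exo.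

So there is one saddle point, and your question becomes several. How high does it stand above the separated molecules? What becomes of that height with another kind of energy? What becomes of it at another level, on the same geometries?

We need a convention before any number. Unless something else is named, an energy here is an electronic energy at ωB97M-V/def2-TZVP on geometries from B3LYP-D3(BJ)/def2-SVP in the gas phase and a barrier is counted from the separated molecules. On that convention the step has a barrier that comes to 23.2 kcal/mol in electronic energy above the separated molecules at ωB97M-V/def2-TZVP//B3LYP-D3(BJ)/def2-SVP in the gas phase.

Let us walk through the kinds of energy, one at a time. Zero-point energy comes first, and the step then has a barrier that comes to 25.7 kcal/mol in electronic energy with zero-point energy above the separated molecules at ωB97M-V/def2-TZVP//B3LYP-D3(BJ)/def2-SVP in the gas phase. As a shift, at B3LYP-D3(BJ)/def2-SVP in the gas phase, electronic energy with zero-point energy in place of electronic energy raises the barrier, counted from the separated molecules, by 2.5 kcal/mol.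

The enthalpy of activation is the enthalpy of the saddle point minus the enthalpy of the separated molecules. For this step the calculation arrives at a barrier that comes to 24.6 kcal/mol in enthalpy above the separated molecules at ωB97M-V/def2-TZVP//B3LYP-D3(BJ)/def2-SVP in the gas phase. As a shift, at B3LYP-D3(BJ)/def2-SVP in the gas phase, enthalpy in place of electronic energy raises the barrier, counted from the separated molecules, by 1.4 kcal/mol.

Free energy is the next kind, and here the step has a barrier that comes to 38.5 kcal/mol in free energy (harmonic, 1 atm) above the separated molecules at ωB97M-V/def2-TZVP//B3LYP-D3(BJ)/def2-SVP in the gas phase. Its shift reads like the others: at B3LYP-D3(BJ)/def2-SVP in the gas phase, free energy (harmonic, 1 atm) in place of electronic energy raises the barrier, counted from the separated molecules, by 15.3 kcal/mol.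

Now take the treatment of the low modes. The same saddle point then carries a barrier that comes to 38.7 kcal/mol in free energy (low modes after Grimme, 1 atm) above the separated molecules at ωB97M-V/def2-TZVP//B3LYP-D3(BJ)/def2-SVP in the gas phase. Seen as a shift, at B3LYP-D3(BJ)/def2-SVP in the gas phase, free energy (low modes after Grimme, 1 atm) in place of electronic energy raises the barrier, counted from the separated molecules, by 15.5 kcal/mol.

The standard state remains. One choice gives a barrier that comes to 36.6 kcal/mol in free energy (harmonic, 1 M) above the separated molecules at ωB97M-V/def2-TZVP//B3LYP-D3(BJ)/def2-SVP in the gas phase, and its shift follows the same form: at B3LYP-D3(BJ)/def2-SVP in the gas phase, free energy (harmonic, 1 M) in place of electronic energy raises the barrier, counted from the separated molecules, by 13.4 kcal/mol. With the low modes treated as before, the step has a barrier that comes to 36.8 kcal/mol in free energy (low modes after Grimme, 1 M) above the separated molecules at ωB97M-V/def2-TZVP//B3LYP-D3(BJ)/def2-SVP in the gas phase. There, at B3LYP-D3(BJ)/def2-SVP in the gas phase, free energy (low modes after Grimme, 1 M) in place of electronic energy raises the barrier, counted from the separated molecules, by 13.6 kcal/mol.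

Go back to electronic energy, keep the geometries and vary the level. With the saddle point and the minima on both sides kept as optimised at B3LYP-D3(BJ)/def2-SVP, the barrier in electronic energy above the separated molecules in the gas phase comes to 17.3 kcal/mol at B3LYP-D3(BJ)/def2-SVP, 22.9 kcal/mol at B3LYP/6-31G(d), 21.2 kcal/mol at B3LYP-D3(BJ)/def2-TZVP and 23.2 kcal/mol at ωB97M-V/def2-TZVP. Written as shifts, in electronic energy in the gas phase, the change from B3LYP-D3(BJ)/def2-SVP to B3LYP/6-31G(d)//B3LYP-D3(BJ)/def2-SVP raises the barrier, counted from the separated molecules, by 5.6 kcal/mol. Likewise, in electronic energy in the gas phase, the change from B3LYP-D3(BJ)/def2-SVP to B3LYP-D3(BJ)/def2-TZVP//B3LYP-D3(BJ)/def2-SVP raises the barrier, counted from the separated molecules, by 3.9 kcal/mol.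

Finally, look at where the step leads.

The step has a reaction energy of -17.3 kcal/mol in electronic energy between the minima at the two ends of the path at B3LYP-D3(BJ)/def2-SVP in the gas phase.

The step shows a reaction energy of -20.3 kcal/mol in electronic energy between the minima at the two ends of the path at ωB97M-V/def2-TZVP//B3LYP-D3(BJ)/def2-SVP in the gas phase.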